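`CC(C)(C)[CH:7]=[N+:9]=[N-:8].N#CC[C:3]#[CH:4]`

Which bonds have to be made and broken between C7, C4, N8 and C3 in `CC(C)(C)[CH:7]=[N+:9]=[N-:8].N#CC[C:3]#[CH:4]>>CC(C)(C)[C@@H:7]1[N:9]=[N:8][C:3](CC#N)=[CH:4]1`?

As drawn, from left to right, this step is a 1,3-dipolar cycloaddition of a diazo compound to an alkyne.

C7-C4 and N8-C3 are the new bonds on the product side. No pair of atoms bonded on the left side is parted on the right. The bond C7-N9, double on the left, drops to a single bond, and C4-C3, triple on the left, is a double bond on the right.

What are the two molecules on the left? The diazo compound has a chain of three atoms, C7, N9 and N8, with a formal positive charge on the central N9 and a formal negative charge on the end atom N8. C7 carries one hydrogen and a tert-butyl group. The alkyne is a nitrile as well: C4 is its terminal carbon with one hydrogen, and C3 carries a methylene group that ends in the cyano group.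

What stands on the right? One neutral molecule with a ring of five atoms: C7, N9, N8, C3 and C4. C7 has four different partners, hydrogen, the tert-butyl group, N9 and C4, and it is drawn as a stereocentre of one configuration. N9 and N8 are joined by a double bond in the ring.

The comparison is of electronic energies in the gas phase; each reaction energy is taken between the separate, relaxed molecules of the two sides; the two levels differ in how the energy is computed, not in the structures: the geometries are those of B3LYP-D3(BJ)/def2-SVP. This step's reaction energy is -61.1 kcal/mol at B3LYP-D3(BJ)/def2-SVP and -55.7 kcal/mol at B3LYP-D3(BJ)/def2-TZVP; the shift is +5.4 kcal/mol. For this class (479 counted steps), the median shift is +5.4 kcal/mol, with eight of ten between +4.5 kcal/mol and +7.5 kcal/mol; this step, one of those counted, lies inside that span. For a further step of this class, add 5.4 kcal/mol to its reaction energy at B3LYP-D3(BJ)/def2-SVP to estimate the one at B3LYP-D3(BJ)/def2-TZVP, give or take 2.1 kcal/mol, that span's farthest reach from its median; the margin tells how well the one level can stand in for the other in this class, not how accurate either is. On this step -61.1 kcal/mol plus 5.4 kcal/mol gives -55.7 kcal/mol, which is the value computed at B3LYP-D3(BJ)/def2-TZVP to the tenth.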